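We begin with the bonds that form and break, and we put the step on the board: `[CoH:1]<-1(<-[C-]#[O+])(<-[C-:5]#[O+])(<-[CH2:3]=[CH:4]1[C@@]1(CC[C@H](C[C@H]1C(=C)C)C(COC(=O)c1ccncc1)=C)C)<-[P:6](C)(C)c1ccccc1>>[Co:1]([CH2:3][CH2:4][C@@]1(CC[C@H](C[C@H]1C(C)=C)C(=C)COC(=O)c1ccncc1)C)(<-[C-:5]#[O+])(<-[C-]#[O+])<-[P:6](c1ccccc1)(C)C`. C4-H1 forms while Co1-H1 and Co1-C4 turn into an agostic contact. The change drawn is an insertion of an alkene into a cobalt-hydrogen bond that gives the linear alkyl. Around Co1 we read the hydride H1 and the alkene carbons C3 and C4. On C4 sits a quaternary carbon of a cyclohexane ring, and that ring carries a methyl group, an isopropenyl group and a second alkene arm ending in a pyridine ester. An arrow in the drawing marks a ligand atom that lends electrons to the metal, and arrows from neighbouring carbons stand for one side-on hold. At the start Co1 holds dimethylphenylphosphine and two carbon monoxide ligands. The origin of the coordinates and energies is OrbMol v2, a neural network potential; OrbMol v2 approximates ωB97M-V/def2-TZVPD, and a small network trained at that level on like steps corrected energies and geometries alike. At the start P6 stands beside H1 on Co1, and at the end it still stands beside H1. The complex was computed as a singlet throughout.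

The forecaster was given the structures, the type of step, the method and a remark on the start, and no number. The forecaster reasoned that the metal began saturated and that the carbonyls drew electron density away, leaving the hydride only modestly basic and the alkene weakly held, and that both features favoured easy migration. It judged that the phosphine, a stronger donor than a carbonyl, held the hydride slightly tighter and enriched the metal, and that P6 beside H1 crowded the path, which together raised the barrier a little. It reasoned that the alkene first had to turn into the plane of the metal-hydrogen bond, giving up some electron donation from the metal and adding cost, given that the reference was the unaligned minimum. It argued that delivering hydrogen to C4 while C3 stayed on cobalt kept the large ring group away from the metal, though that group also hindered the approach of H1 and made the rotation less comfortable. It expected an unsaturated alkyl on the product side, probably stabilised by an agostic contact, and therefore a somewhat late saddle with a strong metal-hydrogen contact retained. It pictured a cyclic saddle with H1 still near cobalt and C4-H1 still long, and it judged the barrier moderate and low.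

Now we turn to the path itself. Energies are gas-phase electronic energy, counted from the starting minimum. At the top of the path we write an 8.0 kcal/mol barrier. The path began from a single starting conformer. For the barrier the forecast stood at 12.0 kcal/mol, 4.0 kcal/mol too high. The end minus the start is 0.1 kcal/mol, too little to call one the lower.

How far has H1 reached at the top? At the saddle point C4-H1 is 1.65 Å, in the product form 1.18 Å. The forecast of 1.70 Å for C4-H1 at the transition state was 0.05 Å too long. Now we follow the bond it leaves behind. Co1-H1 moves from 1.47 Å through 1.50 Å at the transition state to 1.71 Å. The forecast of 1.56 Å for Co1-H1 at the saddle point lay 0.06 Å too long. We keep an eye on the metal and its carbons as well. Co1-C4 moves from 2.09 Å through 2.13 Å at the saddle to 2.21 Å. Co1-C3 runs from 2.04 Å at the transition state to 1.95 Å in the product form. Next we check the old alkene. At the saddle point C4-C3 comes to 1.41 Å; it is 1.39 Å in the reactant form and 1.50 Å in the product form. By the lengths of Co1-H1, Co1-C4 and C4-C3, the saddle lies earlier than the somewhat late one the forecaster expected. Then we look at the ligands that stay on Co1, the carbonyl through C5 and the phosphine through P6. Co1-C5 moves from 1.80 Å through 1.76 Å at the saddle to 1.74 Å. Co1-P6 goes from 2.17 Å through 2.20 Å in the transition state to 2.22 Å. We sketch the alkene turning on the board. At the start the alkene lies across the line from Co1 to H1, and at the saddle point it is still partly turned. At the end H1 and C4 are held by Co1 in an agostic contact, which the drawing omits.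

We finish in the corner of the board. One arrangement of the ligands was computed. Electronic energies include no zero-point energy, while a hydrogen moves in this step. No other reactive group of the molecule was tested. The earlier and later steps of the cycle were not computed. The drawing fixed which carbon ends on cobalt, and the calculation did not choose it.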